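`O=[S:2]1(=O)[CH2:4][C:9](c2cccc(Cl)c2)=[C:5](C(F)(F)F)[CH2:3]1`

The reactant is a five-membered ring holding one sulfur atom and four carbon atoms. Sulfur S2 carries two oxygen atoms and is bonded to two methylene carbons, C3 and C4. C4 is bonded to C9, which bears a chlorophenyl ring; C3 is bonded to C5, which bears a trifluoromethyl group; and C9 and C5 share the ring double bond. The reaction as drawn is `O=[S:2]1(=O)[CH2:4][C:9](c2cccc(Cl)c2)=[C:5](C(F)(F)F)[CH2:3]1>>O=[S:2]=O.FC(F)(F)[C:5]([C:9](c1cccc(Cl)c1)=[CH2:4])=[CH2:3]`. As drawn, from left to right, this step is a cheletropic loss of sulfur dioxide from a 3-sulfolene to a diene. Reading the two sides against each other, C4-S2 and C3-S2 break, which leaves sulfur dioxide as a free molecule. C4-C9 rises to a double bond, C5-C3 rises to a double bond, and C9-C5 drops to a single bond, so the carbon skeleton ends as a diene with the aryl group on C9 and the trifluoromethyl group on C5.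

The forecaster reasoned that the substituents would leave the barrier of the unsubstituted ring largely unchanged. The forecaster expected C4-S2 to stretch ahead of C3-S2, supposing that the aryl group on C9 should stabilise partial electron deficiency and radical character at C4; that premise is probably mistaken, since C9 would be the middle carbon of the resulting allyl unit, where an aryl group gives little such stabilisation. The trifluoromethyl group on C5 was thought to offer no comparable help at C3. The forecaster argued that the step should cost energy, so the transition state should sit roughly midway along the path. The forecaster pictured one transition state and no intermediate, so the path should run in a single stage.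

Throughout, energies are given in electronic energy at B3LYP-D3(BJ)/def2-SVP in the gas phase, unless something else is named, and a barrier is counted from the minimum at the reactant end of the path. The charges are IAO charges and the bond orders are of Wiberg's kind, in the IAO basis. Look at the two bonds to S2, C4-S2 and C3-S2: 2% into the stretch of the path in which the bonds change, the electronic energy at B3LYP-D3(BJ)/def2-SVP in the gas phase stands at 5.9 kcal/mol above the minimum at the reactant end of the path; C4-S2 is 1.86 Å long (bond order 0.71), C3-S2 is 1.89 Å long (0.70). Where does the transition state lie? The transition state lies at 50% of the stretch of the path in which the bonds change. The blind forecast that the transition state would be central holds: judged by how far the bond changes have come, the transition state is central. The climb to it comes out as a 19.9 kcal/mol barrier in electronic energy above the minimum at the reactant end of the path at B3LYP-D3(BJ)/def2-SVP in the gas phase. Beside it stands a 34.2 kcal/mol barrier in electronic energy above the minimum at the reactant end of the path at ωB97M-V/def2-TZVP//B3LYP-D3(BJ)/def2-SVP in the gas phase. For the height of the climb, the blind forecast of 33.0 kcal/mol for the barrier in electronic energy above the minimum at the reactant end of the path at B3LYP-D3(BJ)/def2-SVP in the gas phase lies 13.1 kcal/mol over the calculated value. The blind forecast that the path would run in one stage holds: the path runs in one stage. At S2, C4-S2 is half changed at 52% of the stretch of the path in which the bonds change, and C3-S2 is half changed at 43% of that stretch. As for the sequence, the blind forecast that C4-S2 would change before C3-S2 along the path has the numbers leaning against it: they put C3-S2 ahead, though not by enough on every measure for a firm call. Beyond the saddle point, attention returns to C4-S2 and C3-S2: 99% into the stretch of the path in which the bonds change, the electronic energy at B3LYP-D3(BJ)/def2-SVP in the gas phase stands at 8.8 kcal/mol above the minimum at the reactant end of the path; C4-S2 is 2.77 Å long (bond order 0.07), C3-S2 is 2.94 Å long (0.04). At 99% of that stretch the path is not yet at its end: the energy there lies 8.4 kcal/mol above the minimum at the product end of the path. The step as drawn has a 0.4 kcal/mol reaction energy in electronic energy between the minima at the two ends of the path at B3LYP-D3(BJ)/def2-SVP in the gas phase. A basis as small as def2-SVP describes oxidised sulfur poorly. This step's reaction energy is better taken from ωB97M-V/def2-TZVP, which on the same geometries gives +12.2 kcal/mol.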